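`CCC[N+:6]([B-:7](Cl)(Cl)[CH2:3][CH:5]=[CH2:2])=[CH2:4]`

The bonds to be made and broken, C2-C4 and C3-B7, are read off the labelled reaction `CCC[N+:6]([B-:7](Cl)(Cl)[CH2:3][CH:5]=[CH2:2])=[CH2:4]>>CCC[N:6]([B:7](Cl)Cl)[CH2:4][CH2:2][CH:5]=[CH2:3]`. As drawn, from left to right, this step is a transfer of the allyl group from boron to the imine carbon within the adduct of an allylborane with an imine, over a ring of six, giving an aminoborane. The reactant, `[CH2:2]=[CH:5][CH2:3][B-:7](Cl)(Cl)[N+:6](=[CH2:4])CCC`, is one molecule, in which B7 bears a formal negative charge and N6 a formal positive charge. B7 carries two chlorine atoms and, through the methylene carbon C3, the allyl group, whose double bond lies between C5 and the terminal methylene carbon C2. N6 carries a propyl group and is doubly bonded to the methylene carbon C4. The product, `[CH2:3]=[CH:5][CH2:2][CH2:4][N:6](CCC)[B:7](Cl)Cl`, is likewise one molecule, the aminoborane, and it carries no formal charges. The new bond C2-C4 joins the terminal carbon of the allyl group to the carbon on nitrogen. C3-B7 breaks, and boron keeps no carbon neighbour. The allyl group is thereby attached through the terminal carbon that was not bound to boron. C5-C3 rises to a double bond, while C2-C5 drops to a single bond. N6-C4 also drops to a single bond. In the product a chain of four carbons, C4, C2, C5 and C3, stands on N6 and ends in the new double bond. The six atoms C2, C5, C3, B7, N6 and C4 form the ring of the transition state, in a boat shape. Throughout this class one molecule becomes another; for both reaction energies the reactant side's energy is taken off the product side's: a difference between the reactant and the product, each at its lowest located minimum; everything here is at B3LYP-D3(BJ)/def2-SVP in the gas phase, the geometries and harmonic frequencies too. In electronic energy the reaction energy is -21.9 kcal/mol, with zero-point energy -20.4 kcal/mol: this step's correction comes to +1.5 kcal/mol. Every vibration keeps some energy even at absolute zero, its zero-point energy, and the correction is the change of that energy; as many molecules leave as entered, and what changes is how stiff the vibrations are. Taking every class together, over 17,607 computed steps in which one molecule becomes another, none larger than 26 non-hydrogen atoms, the corrections have their median at 0.0 kcal/mol; -0.9 kcal/mol to +1.9 kcal/mol holds four in five; a step of an unknown class can go by the rule by the count of molecules: its electronic reaction energy alone, with a margin of 1.9 kcal/mol. Among 192 counted steps of this class the median correction is +1.8 kcal/mol; +1.5 kcal/mol to +2.1 kcal/mol holds four in five; this step's own correction lies at the lower end of that range. On a further step of the class the estimate of the reaction energy with zero-point energy is its electronic reaction energy plus 1.8 kcal/mol, with a margin of 0.3 kcal/mol, that range's farthest reach from its median, which covers at least four in five of the counted steps; what the margin covers is the correction's spread, not the error of a reaction energy. Worked on this step, the rule by the count of molecules keeps -21.9 kcal/mol; the calculation has -20.4 kcal/mol; the two lie 1.5 kcal/mol apart, inside the count's margin of 1.9 kcal/mol. The class's rule yields -21.9 kcal/mol plus 1.8 kcal/mol, that is -20.1 kcal/mol, and leaves 0.3 kcal/mol to the computed -20.4 kcal/mol: inside the class's margin of 0.3 kcal/mol; the nearer estimate is the class's.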